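Start with what the drawing shows and take nothing further on trust. In `C/[CH:9]=[C:1]1\C[C:7](=[C:4]=O)O1` a four-membered ring holds an oxygen, C1, a methylene carbon and C7. C1 carries, outside the ring, a double bond to C9, and C9 bears a methyl group and one hydrogen. C7 carries, also outside the ring, a double bond to C4, and C4 is in turn double-bonded to an oxygen. The ring oxygen sits between C1 and C7 and is bonded to each of them.

What has to happen to reach `C[CH:9]1[C:4](=O)[C:7]23C[C:1]21O3`? C7-C1 forms across the ring, and C9-C4 forms between the two outer carbons. C1-C9 drops to a single bond, and C7-C4 drops to a single bond as well. C4 keeps its double bond to oxygen. At the saddle point the reacting atoms C1, C9, C4 and C7 make up a ring of four atoms.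

Two bonds form in the same step, and the product is a compact cage of small rings. How high is the barrier for that? And how much of the answer belongs to the molecule, how much to the level that was asked? Before any energy is quoted its terms have to be fixed: what follows is electronic energy at B3LYP-D3(BJ)/def2-SVP in the gas phase wherever nothing else is named, with each barrier counted from the minimum at the reactant end of the path. The saddle point and the minima on both sides were optimised at B3LYP-D3(BJ)/def2-SVP, and every other level is a single point on those structures.

On these terms the climb comes out as a barrier of 66.2 kcal/mol in electronic energy above the minimum at the reactant end of the path at B3LYP-D3(BJ)/def2-SVP in the gas phase. Where does the path end? The calculation finds a reaction energy of 37.0 kcal/mol in electronic energy between the minima at the two ends of the path at B3LYP-D3(BJ)/def2-SVP in the gas phase.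

What does the neighbouring level in the same basis set say? Here, going from B3LYP-D3(BJ)/def2-SVP to B3LYP/def2-SVP//B3LYP-D3(BJ)/def2-SVP, in electronic energy in the gas phase, raises the barrier, counted from the minimum at the reactant end of the path, by 1.9 kcal/mol. Its end point is a reaction energy of 38.5 kcal/mol in electronic energy between the minima at the two ends of the path at B3LYP/def2-SVP//B3LYP-D3(BJ)/def2-SVP in the gas phase.

Next comes another level: going from B3LYP-D3(BJ)/def2-SVP to M06-2X/def2-TZVP//B3LYP-D3(BJ)/def2-SVP, in electronic energy in the gas phase, lowers the barrier, counted from the minimum at the reactant end of the path, by 4.8 kcal/mol. For the two ends it yields a reaction energy of 29.0 kcal/mol in electronic energy between the minima at the two ends of the path at M06-2X/def2-TZVP//B3LYP-D3(BJ)/def2-SVP in the gas phase.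

One level remains: going from B3LYP-D3(BJ)/def2-SVP to ωB97M-V/def2-TZVP//B3LYP-D3(BJ)/def2-SVP, in electronic energy in the gas phase, lowers the barrier, counted from the minimum at the reactant end of the path, by 5.1 kcal/mol. The matching value for the ends is a reaction energy of 31.1 kcal/mol in electronic energy between the minima at the two ends of the path at ωB97M-V/def2-TZVP//B3LYP-D3(BJ)/def2-SVP in the gas phase.

What does the barrier look like with all four side by side? Set in one line, the barrier in electronic energy above the minimum at the reactant end of the path in the gas phase, always with the saddle point and the minima on both sides as optimised at B3LYP-D3(BJ)/def2-SVP, comes to 66.2 kcal/mol at B3LYP-D3(BJ)/def2-SVP, 68.1 kcal/mol at B3LYP/def2-SVP, 61.3 kcal/mol at M06-2X/def2-TZVP and 61.1 kcal/mol at ωB97M-V/def2-TZVP.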